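`CC(=O)[C:7]#[N+:6][O-:2].C1CC[C:8](=[S:9])CC1`

Own notes on this one, structures first. C7 carries an acetyl group and a triple bond to N6; N6 bears a positive formal charge and is bonded to O2, which bears a negative one. In the other partner, C8 has a double bond to S9 and sits in a six-membered carbocycle, with a methylene group on each side of it.

The step as drawn: `CC(=O)[C:7]#[N+:6][O-:2].C1CC[C:8](=[S:9])CC1>>CC(=O)[C:7]1=[N:6][O:2][C:8]2(CCCCC2)[S:9]1`.

The step drawn here, read from left to right, is a 1,3-dipolar cycloaddition of a nitrile oxide to a thiocarbonyl group.

On the left stand two molecules, the acetyl-substituted nitrile oxide `CC(=O)[C:7]#[N+:6][O-:2]` and cyclohexanethione `[S:9]=[C:8]1CCCCC1`. On the right stands one, the spiro compound `CC(=O)[C:7]1=[N:6][O:2][C:8]2(CCCCC2)[S:9]1`. Two bonds form: C7-S9 and O2-C8. These close a ring of five atoms, in the order C7, N6, O2, C8, S9. No drawn bond is lost outright. C7-N6 drops to a double bond and S9-C8 drops to a single bond. The formal charges on N6 and O2 are gone in the product, where both atoms are neutral. C8 is now the spiro atom, shared by the new ring and the six-membered carbocycle, and carries O2 and S9 beside its two methylene neighbours. C7 has S9 and the acetyl carbon as its single-bonded neighbours.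

The two levels differ in how the energy is computed, not in the structures: the geometries are those of B3LYP-D3(BJ)/def2-SVP; the energies are electronic, in the gas phase; each reaction energy is taken between the separate, relaxed molecules of the two sides.

This step's reaction energy reads -37.1 kcal/mol at B3LYP/def2-SVP and -45.1 kcal/mol at B3LYP-D3(BJ)/def2-SVP: a shift of -8.0 kcal/mol.

Among the 71 steps counted for this class, the median shift is -6.8 kcal/mol and eight of ten fall between -7.9 kcal/mol and -5.3 kcal/mol; among those counted, this step lies under that span.

For a further step in this class, the estimate of the reaction energy at B3LYP-D3(BJ)/def2-SVP is the value at B3LYP/def2-SVP less 6.8 kcal/mol; 1.5 kcal/mol is the margin, that span's farthest reach from its median; what the margin covers is the shift's spread among the counted steps, not the error of either level.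

On this step: -37.1 kcal/mol less 6.8 kcal/mol gives -43.9 kcal/mol; the calculation at B3LYP-D3(BJ)/def2-SVP has -45.1 kcal/mol, 1.2 kcal/mol away, inside the margin; a step beyond the span's end nearer the median can still lie inside the margin, which is the span's longer side. This step's reaction energy is better taken from ωB97M-V/def2-TZVP, which on the same geometries gives -52.4 kcal/mol.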